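Which bonds have to be made and broken in `C[C:5]#[N+:7][CH-:1][C:8](Cl)=[C:4](C)[CH3:2]>>C/[CH:5]=[N:7]/[CH:1]=[C:8](/Cl)[C:4](C)=[CH2:2]`?

As drawn, from left to right, this step is a [1,6] shift of hydrogen from a methyl group, cis to the dipole on the far carbon of the vinyl group, to the nitrile carbon of a C-vinyl nitrile ylide, giving a 2-azatriene.

H2-C5 forms and H2-C2 breaks.

What stands at these atoms in the reactant? C5 bears a methyl group and a triple bond to the positively charged N7. C2 is one of the two methyl groups on C4, and C4 is double-bonded to C8, which bears chlorine. C8 is joined to C1, the negatively charged carbon, which bears one hydrogen and is bonded to N7.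

What is new in the product? C2-C4 rises to a double bond, C8-C1 rises to a double bond, and C4-C8 drops to a single bond. C5 now bears the former H2 beside its methyl group and a double bond to N7, and C2 is a methylene end. Neither C1 nor N7 bears a formal charge.

B3LYP-D3(BJ)/def2-SVP, gas phase, for energies, geometries and harmonic frequencies alike; in this class one molecule passes through the saddle point, and both barriers count from the reactant at its lowest located minimum.

Zero-point energy is what a molecule's vibrations keep at absolute zero; a barrier takes in its change from starting point to saddle point.

A correction of -2.0 kcal/mol leads from this step's barrier of 12.0 kcal/mol in electronic energy to 10.0 kcal/mol with zero-point energy.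

The median of the corrections over 166 counted steps of this class is -2.2 kcal/mol; between -2.5 kcal/mol and -2.0 kcal/mol lie four of five; the step told here lies at the upper end of that range.

A margin of 0.3 kcal/mol around the electronic barrier less 2.2 kcal/mol took in at least four in five of these steps: keep it for a further step.

Tried on this step: 12.0 kcal/mol with 2.2 kcal/mol taken off comes to 9.8 kcal/mol; the calculation gives 10.0 kcal/mol: 0.2 kcal/mol off, inside the margin.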